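Look at what sits on the reacting atoms in this step: `[BH3-:9][NH3+:3].CC(C)(C)/[CH:7]=[N:1]/C>>[BH2:9][NH2:3].CC(C)(C)[CH2:7][NH:1]C`. On the left, B9 carries three hydrogens, H9 among them, and N3 carries three hydrogens, H3 among them. The two atoms are joined to each other, with a formal minus charge on boron and a formal plus charge on nitrogen. In the partner, C7 bears a tert-butyl group and one hydrogen, N1 bears a methyl group, and a double bond joins C7 and N1.

What has to change? Compare the two sides and you can see it. H3 moves from N3 to N1, and H9 moves from B9 to C7. So H3-N1 and H9-C7 are new bonds, H3-N3 and B9-H9 break, and C7-N1 drops to a single bond. The step drawn here, read from left to right, is a transfer of two hydrogens from an amine borane to an imine.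

The saddle point and the minima on both sides were optimised at B3LYP-D3(BJ)/def2-SVP, and every other level here is a single point on those geometries. How high is the barrier of this step? And how far does that number differ from level to level? Unless something else is named, an energy here is an electronic energy at B3LYP-D3(BJ)/def2-SVP in the gas phase, and a barrier is counted from the separated molecules.

Start with the level of the geometries. The step has a 4.8 kcal/mol barrier in electronic energy above the separated molecules at B3LYP-D3(BJ)/def2-SVP in the gas phase. Now change the basis set: what comes out? The calculation yields a 6.9 kcal/mol barrier in electronic energy above the separated molecules at B3LYP-D3(BJ)/6-31G(d)//B3LYP-D3(BJ)/def2-SVP in the gas phase. And with a different functional on the original basis set? Here you meet a 2.4 kcal/mol barrier in electronic energy above the separated molecules at PBE0-D3(BJ)/def2-SVP//B3LYP-D3(BJ)/def2-SVP in the gas phase.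

What about the two ends of the step? The reaction has a reaction energy of -26.7 kcal/mol in electronic energy between the separate, relaxed molecules of the two sides at B3LYP-D3(BJ)/def2-SVP in the gas phase. With the other basis set, the computed value is a reaction energy of -24.6 kcal/mol in electronic energy between the separate, relaxed molecules of the two sides at B3LYP-D3(BJ)/6-31G(d)//B3LYP-D3(BJ)/def2-SVP in the gas phase. The other functional brings a reaction energy of -27.2 kcal/mol in electronic energy between the separate, relaxed molecules of the two sides at PBE0-D3(BJ)/def2-SVP//B3LYP-D3(BJ)/def2-SVP in the gas phase.

Back to the barrier, and to the size of each shift, in the same order. Take the basis set. Going from B3LYP-D3(BJ)/def2-SVP to B3LYP-D3(BJ)/6-31G(d)//B3LYP-D3(BJ)/def2-SVP, in electronic energy in the gas phase, raises the barrier, counted from the separated molecules, by 2.1 kcal/mol. And the functional? Going from B3LYP-D3(BJ)/def2-SVP to PBE0-D3(BJ)/def2-SVP//B3LYP-D3(BJ)/def2-SVP, in electronic energy in the gas phase, lowers the barrier, counted from the separated molecules, by 2.4 kcal/mol.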